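What can be read off the drawing before any number is asked for? The reactant `C[C:7]1=[C:5](O)[O:3][NH:8][N:4]1C` is a ring of five atoms: C7, C5, O3, N8 and N4. C7 carries a methyl group and is doubly bonded to C5. C5 carries a hydroxyl group and is bonded to the ring oxygen O3. N4 carries a methyl group, and N8, between O3 and N4, carries a hydrogen. The products are `C/[N:4]=[NH+:8]/[O-:3]` and `C[C:7]#[C:5]O`. Two ring bonds have to go: N4-C7 breaks, and C5-O3 breaks. Between the carbons, C5-C7 rises to a triple bond, and N4-N8 rises to a double bond.

What would one expect from this alone? The forecaster reasoned that C5 could carry positive charge well, since the hydroxyl group sits on it and the lone pair of N4 reaches it across the double bond, though this second reason is probably mistaken: that lone pair feeds the π system, not the in-plane orbital that the loss of O3 would leave empty. It reasoned that O3, next to N8, should leave readily with its electron pair. The carbon-oxygen bond was therefore expected to stretch first, and the nitrogen-carbon bond was expected to give way only once the other was largely gone. The forecaster pictured a path in two stages through a single transition state. Both fragments were thought to be high in energy, so the transition state should lie late. For the barrier, the forecaster assumed a costly ring opening that the polar assistance would ease somewhat.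

Before any of this is tested, two conventions have to be known. On energies, barriers are counted from the minimum at the reactant end of the path; unless something else is named they are given in electronic energy, in the gas phase, at B3LYP-D3(BJ)/def2-SVP. On bonds, by bond order is meant the Wiberg bond order in the IAO basis.

Where do the two ring bonds stand near the start of the stretch, and what has been paid there? In the calculation, at 3% of the stretch of the path in which the bonds change the electronic energy at B3LYP-D3(BJ)/def2-SVP in the gas phase is 15.4 kcal/mol above the minimum at the reactant end of the path, with N4-C7 at 1.63 Å (bond order 0.91), C5-O3 at 1.44 Å (0.95).

The next thing to know is where the top of the path lies. The optimised path answers that the transition state lies at 55% of the stretch of the path in which the bonds change. How do the two breaking bonds compare there? N4-C7 and C5-O3 are about equally far along at the transition state. Concerning the position, the blind forecast that the transition state would be late holds: judged by how far the bond changes have come, the transition state is late.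

What is left of the ring bonds beyond the top? Look again at the same two distances and their bond orders: at 74% of the stretch of the path in which the bonds change the electronic energy at B3LYP-D3(BJ)/def2-SVP in the gas phase is 52.4 kcal/mol above the minimum at the reactant end of the path, with N4-C7 at 2.32 Å (bond order 0.17), C5-O3 at 2.16 Å (0.18).

Now the sequence can be asked about. For the nitrogen-carbon bond, N4-C7 is half changed at 44% of the stretch of the path in which the bonds change; for the carbon-oxygen bond, C5-O3 is half changed at 46% of that stretch. The blind forecast that C5-O3 would change before N4-C7 along the path stays open: the calculation does not settle it. As to the shape of the path, the forecast that the path would run in two stages does not hold: along the path the bonds change in one stage.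

How high is the climb? The calculation finds a barrier in electronic energy above the minimum at the reactant end of the path at B3LYP-D3(BJ)/def2-SVP in the gas phase that comes to 56.6 kcal/mol. Does a second level on the same geometry tell the same height? There the result is a barrier in electronic energy above the minimum at the reactant end of the path at ωB97M-V/def2-TZVP//B3LYP-D3(BJ)/def2-SVP in the gas phase that comes to 66.0 kcal/mol. On the height itself, the blind forecast of 38.0 kcal/mol for the barrier in electronic energy above the minimum at the reactant end of the path at B3LYP-D3(BJ)/def2-SVP in the gas phase lies 18.6 kcal/mol under the calculated value.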